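`CC(C)(C)[C:10]1=[CH:3][C@:5]2(Cl)[C:6](=O)[O:11][C@H:4]1[CH:8]=[CH:9]2`

A tert-butyl group on C10 and a chlorine atom on C5: those are the two substituents you meet on the reacting atoms of this step, `CC(C)(C)[C:10]1=[CH:3][C@:5]2(Cl)[C:6](=O)[O:11][C@H:4]1[CH:8]=[CH:9]2>>O=[C:6]=[O:11].CC(C)(C)[c:10]1[cH:4][cH:8][cH:9][c:5](Cl)[cH:3]1`. The step drawn here, read from left to right, is a retro-Diels-Alder loss of carbon dioxide from the bicyclic adduct of a 2-pyrone and an alkyne.

What holds the reactant's skeleton in one piece? Two bridgeheads, C5 and C4, joined by three bridges of two atoms each. One bridge runs through C3 and C10, with a double bond between them. A second runs through C9 and C8, again with a double bond. The third is the ester bridge: C6, which carries the carbonyl oxygen, and O11.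

Where do the substituents stand? C5 bears the chlorine and is bonded to C3, C9 and C6. C4 bears a hydrogen and is bonded to C10, C8 and O11. C10 bears the tert-butyl group and sits next to C4, while C3, C8 and C9 bear one hydrogen each.

Which bonds have to break? You can count two: C5-C6 and C4-O11, the links that tie the ester bridge to the bridgeheads. Every other change is one of bond order. O11-C6 rises to a double bond. C5-C9, C5-C3, C8-C4 and C4-C10 gain double-bond character. C9-C8 and C3-C10 are drawn double in the reactant and stand as ring bonds of the benzene ring in the product.

What is new on the right? A benzene ring of six carbons, C10, C4, C8, C9, C5 and C3, in which C3 stands between the tert-butyl carbon C10 and the chlorine carbon C5, and C4 bears its hydrogen alone. Beside it stands carbon dioxide, made of C6, O11 and the carbonyl oxygen.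

B3LYP-D3(BJ)/def2-SVP for energies, geometries and harmonic frequencies alike, an ideal gas at 298.15 K and 1 atm; in this class one molecule passes through the saddle point, and barriers count from the reactant at its lowest located minimum. From electronic to Gibbs free energy a barrier adds three changes: zero-point energy, thermal enthalpy, and entropy times minus the temperature. In electronic energy 14.6 kcal/mol, in free energy 12.7 kcal/mol: this reaction's correction comes to -1.9 kcal/mol. By itself the entropy term is -0.4 kcal/mol: on one molecule's way to the saddle point, translation and nearly all rotation stay as they were. Four in five of 163 counted reactions of the class show a correction from -2.2 kcal/mol to -1.5 kcal/mol, median -1.9 kcal/mol; here it lies inside that range. For a further reaction of the class: its electronic barrier less 1.9 kcal/mol, margin 0.4 kcal/mol: enough in at least four of five counted reactions. 14.6 kcal/mol less 1.9 kcal/mol leaves 12.7 kcal/mol; computed: 12.7 kcal/mol; the gap, 0.0 kcal/mol, lies inside the margin.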